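I look at the drawing: `C[Si](C)(C)C[C:4](=[CH2:5])[N-:9][N+:1]#[C:7]C>>C[Si](C)(C)C[C:4]1=[N:9][N:1]=[C:7](C)[CH2:5]1`. C4 carries the trimethylsilylmethyl group and the terminal methylene, C5. C7 carries a methyl group. N9 bears the formal negative charge and N1 the formal positive one. The chain C5, C4, N9, N1, C7 has two free ends, C5 and C7. I join them. C7-C5 forms. No bond breaks. C4-C5 drops to a single bond. N9-C4 rises to a double bond. C7-N1 drops from a triple to a double bond. The product is a five-membered ring.

As drawn, from left to right, this step is a 1,5-electrocyclisation of an N-vinyl nitrile imine.

Now the saddle point. How close are the two ends there, and how far has the new bond come? I fix my terms: by bond order is meant the Wiberg bond order in the IAO basis, by charge the IAO charge, at B3LYP-D3(BJ)/def2-SVP. The optimised structure has a C7-C5 distance of 2.42 Å at the transition state, against a C7-C5 distance of 1.50 Å at the product end of the path. C7-C5 has covered 26% of the way to its product bond order at the transition state. What about the bonds next to it? At this point I read a bond order of 1.30 for N9-C4, a bond order of 1.51 for C4-C5 and a bond order of 2.07 for C7-N1. Where does that put the saddle point between reactant and product? This is an early transition state. How many stages does the path have? Along the path the bonds change in one stage.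

Does charge shift at the closing ends on the way up? I take C5: the calculation has C5 with a charge of -0.40 e at the reactant end of the path and C5 with a charge of -0.40 e at the transition state. I take the other end as well and find C7 with a charge of 0.01 e at the reactant end of the path and C7 with a charge of 0.06 e at the transition state.

How high is the climb? I set the convention: barriers are counted from the reactant at its lowest located minimum; unless something else is named they are given in electronic energy, in the gas phase, at ωB97M-V/def2-TZVP//B3LYP-D3(BJ)/def2-SVP. The calculation gives a barrier of 13.6 kcal/mol in electronic energy above the reactant at its lowest located minimum at ωB97M-V/def2-TZVP//B3LYP-D3(BJ)/def2-SVP in the gas phase.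

Where does the step end? I arrive at a -51.7 kcal/mol reaction energy in electronic energy between the separate, relaxed molecules of the two sides at ωB97M-V/def2-TZVP//B3LYP-D3(BJ)/def2-SVP in the gas phase.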